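I start with what is drawn. The reactant is `[H]/N=C(\C(=O)O)C(C)O`, with labels `[H]/N=[C:7](\[C:4](=O)O)[CH:1](C)[OH:2]`. C7 is the imine carbon. It carries the nitrogen, the carboxylic acid group through C4, and the carbinol carbon C1. C1 bears a methyl group, a hydrogen and the hydroxyl oxygen O2. C4 has its carbonyl oxygen and its own hydroxyl group.

Now the products. One is `C[CH:1]=[C:7]=N`, a cumulated chain in which C1 and C7 stay joined. The other is `O=[C:4](O)[OH:2]`, which holds C4 and O2. I list the changes. C4-O2 forms. C4-C7 breaks. C1-O2 breaks. C1-C7 rises to a double bond. The atoms O2, C1, C7 and C4 close a loop, so the reacting atoms form a ring of four atoms at the transition state.

What would one expect from this alone? The forecaster reasoned that the hydroxyl oxygen is a nucleophile and the acid carbon an electrophile, so that the approach of O2 to C4 should be the opening motion. It reasoned that the cleavages would gain their push only once the new carbon-oxygen bond has developed. The rupture at C1 was expected to trail the bond formation at C4. The forecaster thought the products lie above the reactant in energy, so the transition state should be late. The forecaster expected that the path would run in two stages, addition and then fragmentation. For the height, the forecaster judged a four-centre process to be thermally out of reach and guessed a value to suit.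

Now I walk the path. I fix my conventions before any number: the level is B3LYP-D3(BJ)/def2-SVP in the gas phase and the energies are given in electronic energy, unless something else is named; a barrier is counted from the minimum at the reactant end of the path. I also note that the bond orders are of Wiberg's kind, in the IAO basis.

I look at the reactant end, at where O2 stands relative to C4 and whether the two old bonds are intact. There, 1% into the stretch of the path in which the bonds change, the electronic energy at B3LYP-D3(BJ)/def2-SVP in the gas phase stands at 14.2 kcal/mol above the minimum at the reactant end of the path; C4-O2 is 2.15 Å long (bond order 0.08), C4-C7 is 1.51 Å long (0.91), C1-O2 is 1.47 Å long (0.93).

Next question: where is the top? In the calculation, the transition state comes at 59% of the stretch of the path in which the bonds change. On its position: the blind forecast that the transition state would be late does not hold: judged by how far the bond changes have come, the transition state is central.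

How high is it? The path's summit gives a barrier in electronic energy above the minimum at the reactant end of the path at B3LYP-D3(BJ)/def2-SVP in the gas phase that comes to 70.5 kcal/mol. A second level on the same geometry yields a barrier in electronic energy above the minimum at the reactant end of the path at ωB97M-V/def2-TZVP//B3LYP-D3(BJ)/def2-SVP in the gas phase that comes to 74.7 kcal/mol. Regarding the height, the blind forecast of 52.0 kcal/mol for the barrier in electronic energy above the minimum at the reactant end of the path at B3LYP-D3(BJ)/def2-SVP in the gas phase lies 18.5 kcal/mol under the calculated value.

Now the sequence. I have three bonds to place. For the carbon-carbon bond against the new carbon-oxygen bond, along the path C4-C7 lags behind C4-O2. For the same bond against the old carbon-oxygen bond, along the path C1-O2 changes before C4-C7. I want the markers behind this. C4-O2 reaches half of its change at 47% of the stretch of the path in which the bonds change, and C1-O2 reaches half of its change at 48% of that stretch. Then C4-C7 reaches half of its change at 68% of that stretch. For the two bonds at oxygen, the blind forecast that C4-O2 would change before C1-O2 along the path stays open: the calculation does not settle it.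

Does the path split into parts? The forecast that the path would run in two stages does not hold: along the path the bonds change in one stage.

I finish at the product end. What I look at there is whether carbonic acid has its new bond and how far the two fragments stand apart. At that end, 98% into the stretch of the path in which the bonds change, the electronic energy at B3LYP-D3(BJ)/def2-SVP in the gas phase stands at 36.8 kcal/mol above the minimum at the reactant end of the path; C4-O2 is 1.39 Å long (bond order 0.96), C4-C7 is 2.28 Å long (0.08), C1-O2 is 2.43 Å long (0.01).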